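The question set is to follow the reaction `C1C[N+:6]([O-:3])=[CH:9]C1.N#CC[C:4]#[CH:2]>>N#CC[C:4]1=[CH:2][O:3][N:6]2CCC[C@@H:9]21` from its reactant end to its product end and to say how the bonds change along the path.

Two bonds have to be made, C9-C4 and O3-C2, and no bond has to be broken outright. C9-N6 drops to a single bond, and C4-C2, the triple bond of the alkyne, drops to a double bond. The first partner is a five-membered ring in which N6 carries O3 and is joined by a double bond to C9, the ring carbon that holds one hydrogen. In the second partner, C2 is the terminal carbon of the alkyne and holds a hydrogen, while C4 holds a methylene group that leads on to the cyano group. In the product, O3 is bonded to C2 and C9 is bonded to C4. The product holds a new five-membered ring beside the old one, and the two rings share one bond. Inside the new ring, C4 and C2 stay joined by a double bond.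

The step drawn here, read from left to right, is a 1,3-dipolar cycloaddition of a nitrone to an alkyne.

Energies are given in electronic energy at B3LYP-D3(BJ)/def2-SVP in the gas phase and a barrier is counted from the complex of the two partners, unless something else is named. By bond order is meant the Wiberg bond order in the IAO basis, by charge the IAO charge.

The pairs to watch are C9 with C4 and O3 with C2. In the calculation, at 2% of the stretch of the path in which the bonds change, the electronic energy at B3LYP-D3(BJ)/def2-SVP in the gas phase is 7.3 kcal/mol above the complex of the two partners, with C9-C4 at 2.70 Å (bond order 0.06), O3-C2 at 2.42 Å (0.08).

Where does the transition state lie? The transition state lies at 41% of the stretch of the path in which the bonds change. The climb to it comes out as a barrier that comes to 16.4 kcal/mol above the complex of the two partners, in electronic energy at B3LYP-D3(BJ)/def2-SVP in the gas phase. Beside this stands a barrier that comes to 19.6 kcal/mol above the complex of the two partners, in electronic energy at ωB97M-V/def2-TZVP//B3LYP-D3(BJ)/def2-SVP in the gas phase.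

How far have C9-C4 and O3-C2 come at that point? The two forming bonds have made 32% of their change in bond order at the transition state, on average: by that measure (under 40% early, over 60% late) it is early; where it lies on the way, in per cent of the stretch, is another measure. Which of the two has come further? C9-C4 and O3-C2 are about equally far along at the transition state.

Do C9-C4 and O3-C2 change together or one after the other? Along the path C9-C4 and O3-C2 change together. In numbers, C9-C4 reaches half of its change at 53% of the stretch of the path in which the bonds change, and O3-C2 reaches half of its change at 55% of that stretch. The path has a single stage.

C9-C4 and O3-C2 are the bonds to read once more. At 99% of the stretch of the path in which the bonds change, the electronic energy at B3LYP-D3(BJ)/def2-SVP in the gas phase is 32.9 kcal/mol below the complex of the two partners, with C9-C4 at 1.60 Å (bond order 0.94), O3-C2 at 1.40 Å (1.04). From the point at 99% of that stretch the energy has 9.0 kcal/mol yet to fall to the minimum at the product end of the path. The step as a whole has a reaction energy of -41.9 kcal/mol between the minima at the two ends of the path, in electronic energy at B3LYP-D3(BJ)/def2-SVP in the gas phase.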